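`FC(F)[C:6]#[N+:2][S-:3].COC[CH:1]=[C:9](C)C`

Two new bonds have to be made here, C6-C9 and S3-C1, and the reaction as drawn is `FC(F)[C:6]#[N+:2][S-:3].COC[CH:1]=[C:9](C)C>>COC[C@H:1]1[S:3][N:2]=[C:6](C(F)F)[C:9]1(C)C`. The two other bonds at stake stay in one piece in the drawing: C6-N2 stands triple on the left and double on the right, while C9-C1 stands double on the left and single on the right.

The left partner, `FC(F)[C:6]#[N+:2][S-:3]`, is a chain of C6, N2 and S3, with a positive formal charge on N2 and a negative one on S3. C6 carries the difluoromethyl group. The other partner, `COC[CH:1]=[C:9](C)C`, has its double bond between C1 and C9. C1 carries a hydrogen and the methoxymethyl group, and C9 carries two methyl groups. The two ends of the chain, C6 and S3, are the atoms that take up the new bonds, C6 reaching C9 and S3 reaching C1. N2 stands between C6 and S3 in the new ring, and C1 and C9 stand next to each other in it. The drawn product, `COC[C@H]1SN=C(C(F)F)C1(C)C`, holds a five-membered ring of one sulfur, one nitrogen and three carbons.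

As drawn, from left to right, this step is a 1,3-dipolar cycloaddition of a nitrile sulfide to an alkene. Along the path the bonds change in one stage.

Two conventions come in now that the path begins. Unless something else is named, an energy here is an electronic energy at B3LYP-D3(BJ)/def2-SVP in the gas phase, and a barrier is counted from the complex of the two partners. Charges are IAO charges and bond orders are Wiberg bond orders in the IAO basis.

The atoms to watch on the climb are C6 and C9 on one side, S3 and C1 on the other. In the calculation, 25% into the stretch of the path in which the bonds change, the electronic energy at B3LYP-D3(BJ)/def2-SVP in the gas phase stands at 9.3 kcal/mol above the complex of the two partners; C6-C9 is 2.39 Å long (bond order 0.20), S3-C1 is 2.82 Å long (0.18).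

Where does the transition state lie? The transition state lies at 28% of the stretch of the path in which the bonds change.

How high does it stand? The calculation gives a barrier of 9.4 kcal/mol in electronic energy above the complex of the two partners at B3LYP-D3(BJ)/def2-SVP in the gas phase. Beside it stands a barrier of 12.6 kcal/mol in electronic energy above the complex of the two partners at ωB97M-V/def2-TZVP//B3LYP-D3(BJ)/def2-SVP in the gas phase.

How far has the making of the new bonds come at the transition state? The two forming bonds have made 23% of their change in bond order at the transition state, on average: by that measure (under 40% early, over 60% late) it is early; where it lies on the way, in per cent of the stretch, is another measure.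

What do the pairs C6 and C9, S3 and C1 look like beyond the transition state? In the computed path, 50% into the stretch of the path in which the bonds change, the electronic energy at B3LYP-D3(BJ)/def2-SVP in the gas phase stands at 4.0 kcal/mol above the complex of the two partners; C6-C9 is 2.05 Å long (bond order 0.54), S3-C1 is 2.62 Å long (0.48).

The point at 50% of that stretch is not the path's end: its energy stands 49.6 kcal/mol above the minimum at the product end of the path. The step as a whole has a -45.6 kcal/mol reaction energy in electronic energy between the minima at the two ends of the path at B3LYP-D3(BJ)/def2-SVP in the gas phase. For steps of this kind the more reliable ωB97M-V/def2-TZVP puts the reaction energy about 10 kcal/mol lower than B3LYP-D3(BJ)/def2-SVP does, which would make it about -56 kcal/mol for this step.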